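The methoxymethyl member: `COC[C:4]1=[CH:8][C:7](=O)[C@@H:1]1[Si](C)(C)C>>COC/[C:4]([CH:8]=[C:7]=O)=[CH:1]\[Si](C)(C)C`. The cyanomethyl member: `C[Si](C)(C)[C@H:1]1[C:7](=O)[CH:8]=[C:4]1CC#N>>C[Si](C)(C)/[CH:1]=[C:4](\CC#N)[CH:8]=[C:7]=O`. The pair shown is made of two reactions of a single class: from left to right as drawn, an electrocyclic ring opening of a cyclobutenone to a vinylketene each time.

What stays the same in the methoxymethyl member and the cyanomethyl member is the reacting core and the silicon group on it. On the left-hand side of each stands a four-membered ring of C1, C4, C8 and C7. C7 is the ketone carbon, C1 carries a hydrogen and the trimethylsilyl group, and the ring's double bond joins C4 and C8. On the right-hand side of each stands an open chain with no ring in it. One end of that chain is the ketene, with C8 doubly bonded to C7 and C7 doubly bonded to its oxygen. The other end is C1, now a doubly bonded carbon with the trimethylsilyl group on it.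

C7-C1 breaks. C4-C1 rises to a double bond. C7-C8 rises to a double bond. C8-C4 drops to a single bond.

The one group changed is the one on C4. In the methoxymethyl member it is a methylene carbon bearing a methoxy group, and in the cyanomethyl member a methylene carbon bearing a cyano group. On both sides of each reaction that methylene carbon is bonded directly to C4, an atom whose bonds change, and the methoxy oxygen or the cyano carbon stands one atom beyond it.

Either member's reaction energy is a difference between the reactant and the product, each at its lowest located minimum: right-hand side less left-hand side; the structures of reactants and products were optimised once, at B3LYP-D3(BJ)/def2-SVP, and both levels use them; the reaction energies compared are electronic ones, for the gas phase; a difference of 1.0 kcal/mol or less is too close to call; above that, the lower reaction energy is the more negative or less positive one.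

The reaction energies at B3LYP-D3(BJ)/def2-SVP are -3.8 kcal/mol (the methoxymethyl member) and -1.6 kcal/mol (the cyanomethyl member); the two differ by 2.2 kcal/mol, with the methoxymethyl member the lower.

At ωB97M-V/def2-TZVP, -2.2 kcal/mol is computed as the reaction energy of the methoxymethyl member, -0.1 kcal/mol as that of the cyanomethyl member: a difference of 2.1 kcal/mol, and the methoxymethyl member lies lower.

Run the cyanomethyl member's reaction forwards and the methoxymethyl member's backwards, on paper: the energy of that exchange is the cyanomethyl member's reaction energy less the methoxymethyl member's.

As the level changes, the methoxymethyl member's reaction energy shifts by +1.6 kcal/mol, the cyanomethyl member's by +1.5 kcal/mol; the difference reads +2.2 kcal/mol at B3LYP-D3(BJ)/def2-SVP and +2.1 kcal/mol at ωB97M-V/def2-TZVP and so changes by 0.1 kcal/mol.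

For 350 pairs from 307 reactions of the class, by size, reaction energies shift by 2.2 kcal/mol in the median and differences change by 0.8 kcal/mol; eight in ten differences change by no more than 1.4 kcal/mol; ranking is possible at B3LYP-D3(BJ)/def2-SVP for 259 pairs: at ωB97M-V/def2-TZVP the ranking comes out the same in 214, opposite in none, too close to call in 45; that count includes this pair.

On a further pair from this class, estimate the difference at ωB97M-V/def2-TZVP by the one at B3LYP-D3(BJ)/def2-SVP; eight times out of ten the two lie within 1.4 kcal/mol; of the 259 ranked pairs the ranking survives in 214; one reaction energy alone shifts by 2.2 kcal/mol in the median, at least double the 0.8 kcal/mol of a difference; the 1.4 kcal/mol reflects how the differences scatter, not how accurate either level is.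

This pair's own difference changes by 0.1 kcal/mol between the two settings, within the rule's 1.4 kcal/mol; and the methoxymethyl member keeps the lower reaction energy from B3LYP-D3(BJ)/def2-SVP to ωB97M-V/def2-TZVP.

How often such an estimate holds was counted on some computed cases of the class; for further cases it may hold less often.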